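The acetoxymethyl member: `C=C[N:1]=[N+:2]=[N-:7].CC(=O)OCC[C:6]#[CH:4]>>C=C[n:1]1[n:2][n:7][cH:4][c:6]1CCOC(C)=O`

The trifluoromethyl member: `C=C[N:1]=[N+:2]=[N-:7].FC(F)(F)C[C:6]#[CH:4]>>C=C[n:1]1[n:2][n:7][cH:4][c:6]1CC(F)(F)F`

The pair shown is made of two reactions of a single class: from left to right as drawn, a 1,3-dipolar cycloaddition of an azide to an alkyne each time.

The two alkynes differ in one group: an acetoxymethyl group in the acetoxymethyl member, a trifluoromethyl group in the trifluoromethyl member. On the left of each reaction stand two molecules. One of them, the same in both reactions, is vinyl azide, with the vinyl group on N1 of the nitrogen chain N1, N2, N7. The other is a terminal alkyne: C4 carries a hydrogen, and C6 carries a methylene that bears the changed group. On the right of each reaction stands a single molecule with a five-membered ring. In both reactions, the right-hand side has two bonds that the left-hand side lacks, N1-C6 and N7-C4. These close a ring built from N1, N2, N7, C4 and C6. The triple bond between C6 and C4 is gone, though the two carbons remain neighbours in the ring, and the formal charges drawn on N2 and N7 are gone too. The changed group sits one carbon away from C6 on both sides: the methylene stands between them, on the alkyne at the left and on the ring at the right.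

The same structures, those optimised in the gas phase, are used in both media; two reaction energies within 1.0 kcal/mol of each other are too close to call; otherwise the more negative one is named as the lower; what is compared throughout is the electronic reaction energy at B3LYP-D3(BJ)/def2-SVP; right-hand side less left-hand side, taken between the separate, relaxed molecules of the two sides: that is either member's reaction energy.

In the gas phase the acetoxymethyl member shows a reaction energy of -73.7 kcal/mol, the trifluoromethyl member one of -72.3 kcal/mol; the acetoxymethyl member's reaction energy is the lower of the two, by 1.4 kcal/mol.

The reaction energies in a conductor-like polarizable continuum model of toluene are -74.2 kcal/mol (the acetoxymethyl member) and -73.2 kcal/mol (the trifluoromethyl member); with a difference of 1.0 kcal/mol no lower member is named.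

The difference, the trifluoromethyl member's reaction energy less the acetoxymethyl member's, is itself a reaction energy: that of a formal exchange, the trifluoromethyl member's reaction run forwards and the acetoxymethyl member's run backwards.

The acetoxymethyl member's reaction energy shifts by -0.5 kcal/mol between the gas phase and the conductor-like model of toluene; the trifluoromethyl member's shifts by -0.9 kcal/mol; the difference between the two changes by 0.4 kcal/mol, from +1.4 kcal/mol to +1.0 kcal/mol.

For 420 pairs from 327 reactions of the class, the median sizes are 0.6 kcal/mol for the shift of a reaction energy and 0.2 kcal/mol for the change of a difference; in eight pairs out of ten the change stays at 0.6 kcal/mol or less; a lower member can be named in the gas phase in 264 pairs: in the conductor-like model of toluene the same member is lower in 237, the other in none, and the call is too close in 27; this pair was itself counted.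

If the pair is a new one of this class, no correction is applied: the difference in the gas phase is taken over in the conductor-like model of toluene, and eight times out of ten that misses by 0.6 kcal/mol or less; of the 264 ranked pairs the ranking survives in 237; one reaction energy alone shifts by 0.6 kcal/mol in the median, at least double the 0.2 kcal/mol of a difference; the counts compare one setting with the other and give no verdict on the continuum model.

This pair's own difference changes by 0.4 kcal/mol between the two settings, within the rule's 0.6 kcal/mol; and a ranking is possible in the gas phase (the acetoxymethyl member lower) but not in the conductor-like model of toluene.

How often such an estimate holds was counted on some computed cases of the class; for further cases it may hold less often.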